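`C[C@:1]1(c2ccccc2)[CH2:5][CH:2]=[N:9]1>>C/[C:1](c1ccccc1)=[N:9]/[CH:2]=[CH2:5]`

`C[C@@:1]1(C#N)[CH2:5][CH:2]=[N:9]1>>C/[C:1](C#N)=[N:9]/[CH:2]=[CH2:5]`

Each of the two reactions drawn here, read from left to right, is a four-electron ring opening of a 1-azetine.

Same in both, the phenyl member and the cyano member: a four-membered ring of three carbons and one nitrogen, with one double bond in the ring. Going round it by label: C1, C5, C2, N9, back to C1. C1 is the saturated ring carbon bonded to nitrogen and carries a methyl group. C5 is a ring methylene. C2 carries one hydrogen and is double-bonded to N9.

The bond changes are shared too. C1-C5 breaks, and that opens the ring. C5-C2 rises to a double bond. N9-C1 rises to a double bond. C2-N9 drops to a single bond.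

Now the one change. C1 has a fourth substituent, and that is where the two members part: a phenyl ring in the phenyl member, a cyano group in the cyano member. Either group sits directly on C1, the atom whose bond to C5 breaks, and is joined to it through one carbon.

Products: open chains, ring gone. Each has a terminal methylene C5 double-bonded to C2, C2 singly bonded to N9, and N9 double-bonded to C1, with C1 still holding its methyl and its phenyl or cyano group.

Either member's barrier starts from the reactant at its lowest located minimum; a gap is called only where it is larger than 1.0 kcal/mol; both kinds of energy are asked on one set of geometries, optimised at B3LYP-D3(BJ)/def2-SVP, with the harmonic frequencies from there; the level B3LYP-D3(BJ)/def2-SVP and the gas phase hold for every barrier here; a free energy here means 298.15 K and an ideal gas at 1 atm for every molecule. For the phenyl member the barrier in electronic energy is 32.9 kcal/mol, for the cyano member it is 31.6 kcal/mol: the two lie 1.3 kcal/mol apart, and the cyano member has the lower barrier. In free energy, the phenyl member has a barrier of 30.5 kcal/mol and the cyano member one of 29.4 kcal/mol: the two lie 1.1 kcal/mol apart, and the cyano member has the lower barrier. From electronic energy to free energy the phenyl member's barrier moves by -2.4 kcal/mol and the cyano member's by -2.2 kcal/mol; the gap, the cyano member's barrier less the phenyl member's, goes from -1.3 kcal/mol to -1.1 kcal/mol: a move of 0.2 kcal/mol. Taking the counted pairs of the class together, 399 pairs of 336 reactions, 1.6 kcal/mol is the median size of a barrier's move and 0.3 kcal/mol that of a gap's; eight of ten gaps move by 0.7 kcal/mol or less; 266 of the pairs have a gap that is called in electronic energy: in free energy the order is kept in 251 of these, turned round in none and too close to call in 15; this pair is among those counted. For a further pair of this class, the gap in free energy is estimated as the gap in electronic energy, plus or minus 0.7 kcal/mol in eight cases of ten; against a gap's 0.3 kcal/mol, a barrier's own median move is 1.6 kcal/mol: twice as much or more; these numbers leave aside how near the harmonic treatment comes to the truth. This pair's own move of the gap, 0.2 kcal/mol, lies within the 0.7 kcal/mol of eight in ten; the pair's order holds: the cyano member has the lower barrier in electronic energy and in free energy.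

How often such an estimate holds was counted on some computed cases of the class; for further cases it may hold less often.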